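The bonds to make in `COC(=O)[c:2]1o[cH:6][cH:7][cH:5]1.COC(=O)C[CH:1]=[O:4]>>COC(=O)C[C@@H:1]1[C@@H:6]2O[C@@:2](C(=O)OC)([CH:5]=[CH:7]2)[O:4]1` are C6-C1 and C2-O4, and no bond breaks outright. C1-O4 drops to a single bond, C6-C7 and C5-C2 each drop to a single bond, and C7-C5 rises to a double bond. In `COC(=O)[c:2]1[cH:5][cH:7][cH:6]o1`, C2 carries the ester group and is bonded to the ring oxygen, and C6 is the other carbon bonded to that oxygen. In `COC(=O)C[CH:1]=[O:4]`, C1 is the aldehyde carbon, O4 is its oxygen, and a methylene group joins C1 to a second ester group. In `COC(=O)C[C@H:1]1[O:4][C@:2]2(C(=O)OC)[CH:5]=[CH:7][C@H:6]1O2`, C2 and C6 are linked three ways: through the former ring oxygen, through O4 and C1, and through C5 and C7.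

The step drawn here, read from left to right, is a hetero-Diels-Alder reaction of a diene with a heterodienophile.

The saddle point and the minima on both sides were optimised at B3LYP-D3(BJ)/def2-SVP, and each other level here is a single point on those structures. At that saddle point the reacting atoms form a ring of six atoms, and its shape is exo. How high is the barrier at each level? What does each level give for the reaction energy? How far does each barrier stand from the value at the geometry's own level?

The setting, unless another is named: electronic energy, B3LYP-D3(BJ)/def2-SVP, the gas phase, with a barrier measured from the separated molecules. For the step as optimised, the calculation gives a barrier of 23.1 kcal/mol above the separated molecules, in electronic energy at B3LYP-D3(BJ)/def2-SVP in the gas phase. The first single point comes to a barrier of 22.8 kcal/mol above the separated molecules, in electronic energy at M06-2X/6-31G(d)//B3LYP-D3(BJ)/def2-SVP in the gas phase. The second comes to a barrier of 27.5 kcal/mol above the separated molecules, in electronic energy at M06-2X/def2-TZVP//B3LYP-D3(BJ)/def2-SVP in the gas phase. The third comes to a barrier of 24.2 kcal/mol above the separated molecules, in electronic energy at PBE0-D3(BJ)/def2-TZVP//B3LYP-D3(BJ)/def2-SVP in the gas phase.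

Now the reaction energies, for the two sides as drawn. On the optimised structures themselves, the calculation has a reaction energy that comes to 8.3 kcal/mol between the separate, relaxed molecules of the two sides, in electronic energy at B3LYP-D3(BJ)/def2-SVP in the gas phase. Then the first single point has a reaction energy that comes to 0.9 kcal/mol between the separate, relaxed molecules of the two sides, in electronic energy at M06-2X/6-31G(d)//B3LYP-D3(BJ)/def2-SVP in the gas phase. The second has a reaction energy that comes to 6.7 kcal/mol between the separate, relaxed molecules of the two sides, in electronic energy at M06-2X/def2-TZVP//B3LYP-D3(BJ)/def2-SVP in the gas phase. The third has a reaction energy that comes to 6.1 kcal/mol between the separate, relaxed molecules of the two sides, in electronic energy at PBE0-D3(BJ)/def2-TZVP//B3LYP-D3(BJ)/def2-SVP in the gas phase.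

Now each barrier beside the one at the geometry's own level, in the same order. In electronic energy in the gas phase, the change from B3LYP-D3(BJ)/def2-SVP to M06-2X/6-31G(d)//B3LYP-D3(BJ)/def2-SVP moves the barrier, counted from the separated molecules, by 0.3 kcal/mol: the two values count as about the same. For the second single point, in electronic energy in the gas phase, the change from B3LYP-D3(BJ)/def2-SVP to M06-2X/def2-TZVP//B3LYP-D3(BJ)/def2-SVP raises the barrier, counted from the separated molecules, by 4.4 kcal/mol. For the third, in electronic energy in the gas phase, the change from B3LYP-D3(BJ)/def2-SVP to PBE0-D3(BJ)/def2-TZVP//B3LYP-D3(BJ)/def2-SVP raises the barrier, counted from the separated molecules, by 1.1 kcal/mol.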